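The bonds to be made and broken are read from the atom labels of the reaction as drawn: `CC(=O)[N-:1]/[N+:3](C)=[N:7]/C(F)F.CO[C:6]#[CH:9]>>CO[C:6]1=[CH:9][N:1](C(C)=O)[N:3](C)[N:7]1C(F)F`. As drawn, from left to right, this step is a 1,3-dipolar cycloaddition of an azimine to an alkyne. The left side holds two molecules. The azimine `CC(=O)[N-:1]/[N+:3](C)=[N:7]/C(F)F` is an open chain of three nitrogen atoms, N1, N3 and N7. N1 bears the formal negative charge and an acetyl group; N3, the central atom, bears the formal positive charge and a methyl group; N7 bears a difluoromethyl group and is joined to N3 by a double bond. The alkyne `CO[C:6]#[CH:9]` has a triple bond between C6 and C9: C6 bears a methoxy group, and C9 is the terminal carbon with its hydrogen. The right side holds one molecule, `CO[C:6]1=[CH:9][N:1](C(C)=O)[N:3](C)[N:7]1C(F)F`, with a ring of five atoms, three of them nitrogen and two of them carbon. The new bonds are N7-C6 and N1-C9, one at each end of the nitrogen chain. No bond breaks as drawn. N7-N3 drops to a single bond. C6-C9 stands as a double bond in the ring. The formal charges on N1 and N3 are absent from the product. Reaction energies are differences between the separate, relaxed molecules of the two sides; one set of geometries, optimised at B3LYP-D3(BJ)/def2-SVP, serves both levels; electronic energies in the gas phase are used throughout. This step's reaction energy is -72.7 kcal/mol at M06-2X/def2-TZVP and -75.0 kcal/mol at ωB97M-V/def2-TZVP; that is a shift of -2.3 kcal/mol. Among the 413 steps counted for this class, the shift has its median at -2.8 kcal/mol; -3.7 kcal/mol to -1.8 kcal/mol holds eight of ten; this step, one of those counted, lies inside that span. For a further step of this class, its reaction energy at M06-2X/def2-TZVP less 2.8 kcal/mol stands for the one at ωB97M-V/def2-TZVP; the margin is 1.0 kcal/mol (how far the span above reaches from its median); that margin is on the change of level alone. On this step: -72.7 kcal/mol less 2.8 kcal/mol gives -75.5 kcal/mol; the calculation at ωB97M-V/def2-TZVP has -75.0 kcal/mol, a gap of 0.5 kcal/mol, inside the margin.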